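Student: What happens to the barriers of these two reactions on the way from electronic energy to free energy, and which bonds are at stake in each?

Tutor: `C=C(N)/[CH:8]=[CH:10]/[NH:9]CO>>C=C(N)[C@H:8]1[CH-:10][N@H+:9]1CO` is the first reaction, and we begin with its bonds. One bond forms here and none breaks. N9-C8 forms. C10-C8 drops to a single bond. The starting molecule, `C=C(N)/[CH:8]=[CH:10]/[NH:9]CO`, is an open chain. At one end stands a terminal methylene group, doubly bonded to a carbon that bears an amino group. That carbon is joined to C8. C8 is doubly bonded to C10, and C10 is joined to N9. N9 carries one hydrogen and a hydroxymethyl group. No atom of the chain has a formal charge. Both C8 and N9 are neighbours of C10. When N9-C8 forms, these three atoms make a ring of three members. The product is `C=C(N)[C@H:8]1[CH-:10][N@H+:9]1CO`. In it N9 has four bonds: to C8, to C10, to its hydrogen and to the carbon of the hydroxymethyl group, and it is drawn with a positive charge. C10 keeps one hydrogen and is drawn with a negative charge. The double bond at the chain's end, the amino group and the hydroxyl group stand as they did at the start. C8 and N9 are drawn as stereocentres in the ring.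

`O[C@H]1C[O:7][CH:6]=[N:4][CH2:12]1>>O[C@@H](C[OH:7])[CH:12]=[N+:4]=[CH-:6]` is the second reaction. Here one bond forms and two break. O7-H12 forms. O7-C6 breaks, and C12-H12 breaks. N4-C12 rises to a double bond. The starting molecule, `O[C@H]1C[O:7][CH:6]=[N:4][CH2:12]1`, is a ring of six members: four carbons, one nitrogen and one oxygen. One ring carbon bears a hydroxyl group. Its two ring neighbours are methylene groups: one is joined to O7, the other is C12, which carries H12. O7 is joined to C6, C6 is doubly bonded to N4, and N4 is joined to C12, which completes the ring. H12 leaves C12 and ends on O7. The product, `O[C@@H](C[OH:7])[CH:12]=[N+:4]=[CH-:6]`, is an open chain. O7 with H12 is a new hydroxyl group, beside the one that the ring already bore. At the other end of the chain C12, N4 and C6 stand in a row, with a double bond on each side of N4. N4 is drawn with a positive charge, and C6, which keeps one hydrogen, with a negative charge.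

Now set the two drawings side by side. Each reaction starts from a neutral molecule without formal charges and ends in a molecule with a positive nitrogen bonded directly to a negative carbon. Each molecule holds a hydroxyl group that takes no part, and in each a nitrogen is among the atoms whose bonds change. There the likeness of the drawings ends. The first reaction closes a ring and the second reaction opens one. The first reaction leaves every hydrogen where it was, while the second reaction carries a hydrogen from a carbon to an oxygen. The first molecule holds two nitrogens and one oxygen, the second one nitrogen and two oxygens. One point of comparison is whether a hydrogen takes part: in the second reaction a hydrogen is among the atoms whose bonds form or break, in the first reaction none is; both start from one molecule and end as one.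

How high is each barrier, and in which kind of energy?

Each barrier is counted from the minimum at the reactant end of the path; all stand at ωB97M-V/def2-TZVP on geometries from B3LYP-D3(BJ)/def2-SVP in the gas phase. The frequencies at B3LYP-D3(BJ)/def2-SVP give the zero-point and thermal terms; the temperature is 298.15 K. From electronic energy to free energy, the first reaction's barrier in kcal/mol reads 79.3, 77.1 (zero-point energy added), 76.8 (enthalpy), 77.8 (free energy, harmonic, 1 atm), 77.6 (free energy, low modes after Grimme, 1 M). The second reaction's barrier in kcal/mol: electronic energy 82.4; with zero-point energy 79.0; enthalpy 78.8; free energy (harmonic, 1 atm) 79.2; free energy (low modes after Grimme, 1 M) 79.3.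

Take the steps in turn. What does zero-point energy do to each barrier? In the calculation, zero-point energy shifts the second reaction's barrier by -3.4 kcal/mol and the first reaction's by -2.2 kcal/mol; 1.2 kcal/mol lies between the two steps, and the lower one is the second reaction's. And what happens between enthalpy and free energy? From enthalpy to free energy (harmonic, 1 atm) the first reaction's barrier shifts by +1.0 kcal/mol and the second's by +0.4 kcal/mol: the two steps are about the same. What does the change of standard state bring?

From 1 atm to 1 M neither free-energy barrier moves: in each reaction one species becomes one saddle point.

How do the two zero-point steps stand among other computed reactions of their own kind? -2.2 kcal/mol is the first reaction's zero-point step; the 4,051 computed reactions from one molecule with no hydrogen among the atoms whose bonds form or break have a median of -1.8 kcal/mol, with the first tenth at -3.3 kcal/mol and the last at -0.8 kcal/mol: it lies between the two tenths. The second reaction's zero-point step, -3.4 kcal/mol, lies between the first and the last tenth of the 2,900 computed reactions from one molecule with a hydrogen among the atoms whose bonds form or break: median -3.7 kcal/mol, first and last tenth -5.5 kcal/mol and -2.6 kcal/mol. Where does all this leave the gap between the two barriers? By the computed values, in electronic energy the second reaction's barrier is the higher by 3.1 kcal/mol, in free energy (low modes after Grimme, 1 M) by 1.7 kcal/mol: the gap has shrunk by 1.4 kcal/mol. How common is this order of the two zero-point steps among such pairs? As in 81 of 100 pairs of this kind, the reaction with a hydrogen among the atoms whose bonds form or break has the lower zero-point step.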